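Look at `[N-:9]=[N+:3]=[N:4][C:1](=O)[c:5]1ccncc1`: the carbonyl carbon C1 carries the azide chain through N4 on one side and a pyridine ring through C5 on the other, with C5 opposite the ring nitrogen. The products `[N:9]#[N:3]` and `O=[C:1]=[N:4][c:5]1ccncc1` say what has to happen. C5-C1 breaks, N4-N3 breaks and C5-N4 forms, so the ring moves from carbon to nitrogen while N3 and N9 leave as dinitrogen.

The forecaster reasoned that the moving carbon would hand its bonding pair to N4 as dinitrogen departs. It argued that this migration should need electron density on C5. The forecaster thought that the ring nitrogen pulls density away from C5. The ring should therefore move less readily than a plain phenyl ring, and the barrier should sit a little above that of benzoyl azide.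

For the overall energy, the forecaster reasoned that losing dinitrogen and building the isocyanate would outweigh the cost of breaking C5-C1. Conjugation between N4 and the ring should add a further small gain.

Now for the numbers: the level is ωB97M-V/def2-TZVP//B3LYP-D3(BJ)/def2-SVP in the gas phase and the energies are given in electronic energy, unless something else is named; a barrier is counted from the reactant at its lowest located minimum. The calculation puts the climb to the saddle point at a barrier of 31.7 kcal/mol in electronic energy above the reactant at its lowest located minimum at ωB97M-V/def2-TZVP//B3LYP-D3(BJ)/def2-SVP in the gas phase. The blind forecast of 30.0 kcal/mol for the barrier in electronic energy above the reactant at its lowest located minimum at ωB97M-V/def2-TZVP//B3LYP-D3(BJ)/def2-SVP in the gas phase came out 1.7 kcal/mol too low, which counts as a hit.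

That bare figure is only the first of several for this one saddle point. Adding zero-point energy brings us to a barrier of 28.4 kcal/mol in electronic energy with zero-point energy above the reactant at its lowest located minimum at ωB97M-V/def2-TZVP//B3LYP-D3(BJ)/def2-SVP in the gas phase. Enthalpy comes next, with a barrier of 29.0 kcal/mol in enthalpy above the reactant at its lowest located minimum at ωB97M-V/def2-TZVP//B3LYP-D3(BJ)/def2-SVP in the gas phase.

The free energy of activation is the free-energy gap between the reactant and the saddle point, the quantity that goes into a rate. With harmonic vibrations, the calculation has a barrier of 26.4 kcal/mol in free energy (harmonic, 1 atm) above the reactant at its lowest located minimum at ωB97M-V/def2-TZVP//B3LYP-D3(BJ)/def2-SVP in the gas phase. Put as a shift, going from electronic energy to free energy (harmonic, 1 atm) at B3LYP-D3(BJ)/def2-SVP in the gas phase lowers the barrier, counted from the reactant at its lowest located minimum, by 5.3 kcal/mol. Treating the low modes after Grimme gives a barrier of 27.3 kcal/mol in free energy (low modes after Grimme, 1 atm) above the reactant at its lowest located minimum at ωB97M-V/def2-TZVP//B3LYP-D3(BJ)/def2-SVP in the gas phase. The standard state comes last, with a barrier of 26.4 kcal/mol in free energy (harmonic, 1 M) above the reactant at its lowest located minimum at ωB97M-V/def2-TZVP//B3LYP-D3(BJ)/def2-SVP in the gas phase and a barrier of 27.3 kcal/mol in free energy (low modes after Grimme, 1 M) above the reactant at its lowest located minimum at ωB97M-V/def2-TZVP//B3LYP-D3(BJ)/def2-SVP in the gas phase.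

Where does the count start? The reactant is a single molecule, with no pair of partners to separate. Taking the path's own starting point, we have a barrier of 31.7 kcal/mol in electronic energy above the minimum at the reactant end of the path at ωB97M-V/def2-TZVP//B3LYP-D3(BJ)/def2-SVP in the gas phase.

The whole step comes with a -54.9 kcal/mol reaction energy in electronic energy between the separate, relaxed molecules of the two sides at ωB97M-V/def2-TZVP//B3LYP-D3(BJ)/def2-SVP in the gas phase. The blind forecast of -45.0 kcal/mol for the reaction energy in electronic energy between the separate, relaxed molecules of the two sides at ωB97M-V/def2-TZVP//B3LYP-D3(BJ)/def2-SVP in the gas phase came out 9.9 kcal/mol too high.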